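A forecaster working blind had the drawn structures, the list of changing bonds, the level and the medium in hand, and none of the calculated numbers. The step as drawn is `F[C:6]1=[CH:5][CH2:1][N:7]=[N:8][C@H:4]1c1ccccc1>>F/[C:6]([CH:5]=[CH2:1])=[CH:4]/c1ccccc1.[N:7]#[N:8]`. The step drawn here, read from left to right, is a retro-Diels-Alder loss of dinitrogen from a 3,6-dihydropyridazine to a diene. The reactant `F[C:6]1=[CH:5][CH2:1][N:7]=[N:8][C@H:4]1c1ccccc1` is a six-membered ring of four carbons and two nitrogens. Going round it, C1 is a methylene bonded to N7, N7 is double-bonded to N8, and N8 is bonded to C4. C4 bears the phenyl group and one hydrogen, C6 bears the fluorine and is double-bonded to C5, and C5 closes the ring onto C1. Two bonds break, C1-N7 and C4-N8. The two nitrogens leave as `N#N`, and the four carbons remain as the chain of the diene `[CH2:1]=[CH:5]/[C:6](F)=[CH:4]\c1ccccc1`. C1-C5 and C6-C4 each rise to a double bond, N7-N8 rises to a triple bond, and C5-C6 drops to a single bond. The phenyl group stays on C4 and the fluorine stays on C6.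

The forecaster reasoned that the gain of dinitrogen and of a free translating molecule should make the step strongly downhill in free energy. That pull was expected to shift the saddle point toward the reactant side, and the forecaster concluded that the transition state would be early. The two breaking bonds should then need only moderate stretching before the system commits. The phenyl group on C4 should also bias the timing. Loosening C4-N8 was expected to place radical or carbanion-like character on a benzylic carbon that the phenyl ring could delocalize, and that bond should therefore be the longer of the two at the saddle point. The bond C1-N7 at the plain methylene should stay shorter. The fluorine on C6 should mostly tune the diene, and it should have a small effect on the barrier. Conjugation of the phenyl group in the diene should lower the barrier as well. The forecaster concluded with one figure for the barrier and one length for each breaking bond.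

Now the calculation. What follows is free energy (harmonic, 1 atm) at ωB97M-V/def2-TZVP on geometries from B3LYP-D3(BJ)/def2-SVP in the gas phase wherever nothing else is named, with each barrier counted from the minimum at the reactant end of the path. Across the whole step the calculation gives a -46.4 kcal/mol reaction energy in free energy (harmonic, 1 atm) between the minima at the two ends of the path at ωB97M-V/def2-TZVP//B3LYP-D3(BJ)/def2-SVP in the gas phase. Next comes the height of the step, and the computed value is an 11.4 kcal/mol barrier in free energy (harmonic, 1 atm) above the minimum at the reactant end of the path at ωB97M-V/def2-TZVP//B3LYP-D3(BJ)/def2-SVP in the gas phase. The blind forecast of 26.0 kcal/mol for the barrier in free energy (harmonic, 1 atm) above the minimum at the reactant end of the path at ωB97M-V/def2-TZVP//B3LYP-D3(BJ)/def2-SVP in the gas phase came out 14.6 kcal/mol too high.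

The geometry at the two carbon-nitrogen bonds comes next. At the methylene end the optimised structure has C1-N7 at 1.49 Å at the reactant end of the path and C1-N7 at 1.68 Å at the transition state. The forecast of 2.08 Å for C1-N7 came out 0.40 Å too long. The end that bears the phenyl group has C4-N8 at 1.53 Å at the reactant end of the path and C4-N8 at 1.99 Å at the transition state. The forecast of 2.22 Å for C4-N8 came out 0.23 Å too long.

Lengths give one view of these bonds, and electron sharing gives another. By bond order is meant the Wiberg bond order in the IAO basis, by charge the IAO charge, at B3LYP-D3(BJ)/def2-SVP. The two carbon-nitrogen bonds carry a bond order of 0.70 for C1-N7 at the transition state and a bond order of 0.50 for C4-N8. The carbon chain shows a bond order of 1.19 for C1-C5, a bond order of 1.23 for C6-C4 and a bond order of 1.57 for C5-C6. The nitrogen pair carries a bond order of 2.34 for N8-N7. Along the path the bonds change in one stage. How far has each breaking bond travelled from its start? C1-N7 has made 27% of its change in bond order at the transition state, and C4-N8 has made 46% of its change in bond order. The two breaking bonds have made 37% of their change in bond order on average. The blind forecast that the transition state would be early holds: the saddle point is early.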